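In `CCOC(=O)[C:1]#[N+:2][O-:3]`, C1 carries the ester group through its carbonyl carbon and is joined by a triple bond to N2, which bears a formal positive charge; N2 in turn holds O3, which bears a formal negative charge. In `CCO[C:5]#[CH:4]`, C5 carries the ethoxy group through its oxygen, C4 carries one hydrogen, and a triple bond joins the two carbons. The whole step reads `CCOC(=O)[C:1]#[N+:2][O-:3].CCO[C:5]#[CH:4]>>CCOC(=O)[c:1]1[n:2][o:3][c:5](OCC)[cH:4]1`. As drawn, from left to right, this step is a 1,3-dipolar cycloaddition of a nitrile oxide to an alkyne.

The ring of the drawn product holds five atoms, in the sequence C1, N2, O3, C5, C4: the ester group stays on C1, the ethoxy group stays on C5, and the hydrogen stays on C4. Two bonds form, C1-C4 and O3-C5. C1 and O3 are the two ends of the three-atom chain, and each takes one carbon of the triple bond of the partner: C1 the hydrogen-bearing C4, O3 the ethoxy-bearing C5. O3 thus ends up bonded to both N2 and C5, and C1 to N2, C4 and the ester group. Every atom of the two reactants stands in the drawn product. C1-N2 and C4-C5, both drawn triple in the reactants, stand inside the ring of the product.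

In what comes next, unless something else is named, an energy here is an electronic energy at B3LYP-D3(BJ)/def2-SVP in the gas phase and a barrier is counted from the complex of the two partners. Likewise, by bond order is meant the Wiberg bond order in the IAO basis, by charge the IAO charge.

Where does the transition state lie? The transition state comes at 14% of the stretch of the path in which the bonds change. The path runs in one stage. How high is the barrier? The calculation assigns to this saddle point a barrier that comes to 10.7 kcal/mol in electronic energy above the complex of the two partners at B3LYP-D3(BJ)/def2-SVP in the gas phase. Next to it stands a barrier that comes to 15.6 kcal/mol in electronic energy above the complex of the two partners at ωB97M-V/def2-TZVP//B3LYP-D3(BJ)/def2-SVP in the gas phase.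

Do C1-C4 and O3-C5 change together or one after the other? Along the path C1-C4 changes before O3-C5. C1-C4 has made half of its change by 28% of the stretch of the path in which the bonds change, and O3-C5 has made half of its change by 71% of that stretch.

The atoms to look at along the path are C1 and C4, then O3 and C5. 24% of the way along the stretch of the path in which the bonds change, the electronic energy at B3LYP-D3(BJ)/def2-SVP in the gas phase lies 8.2 kcal/mol above the complex of the two partners; C1-C4 measures 1.92 Å (bond order 0.53), O3-C5 measures 2.95 Å (0.16). Once more the distances to read are those of C1-C4 and O3-C5. 76% of the way along that stretch, the energy lies at -40.5 kcal/mol; C1-C4 measures 1.47 Å (bond order 1.08), O3-C5 measures 1.98 Å (0.63).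

At 76% of that stretch the path is not yet at its end: the energy there lies 44.6 kcal/mol above the minimum at the product end of the path. The calculation gives a reaction energy that comes to -85.1 kcal/mol in electronic energy between the minima at the two ends of the path at B3LYP-D3(BJ)/def2-SVP in the gas phase.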